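What could the forecaster see, and what was hidden from it? It saw the two drawn molecules, the list of bonds that change, and the method to be used; it saw no energy, no length and no bond order. Partner A is `C[N:6](C)O`, which bears N6, and partner B is `C[CH:3]1[CH2:1][O:9]1`, which bears C1, C3 and O9. As drawn, the whole step reads `C[N:6](C)O.C[CH:3]1[O:9][CH2:1]1>>C[CH:3]=[CH2:1].C[N+:6](C)(O)[O-:9]`. The ring of partner B has three members: C1, C3 and O9, and C3 carries a methyl group. N6 carries two methyl groups and a hydroxyl group. The bond O9-N6 forms, C3-O9 breaks, C1-O9 breaks, and the two carbons are left joined by a double bond in the alkene.

The forecaster pictured an oxygen atom handed over in a single motion. It reasoned that the lone pair on nitrogen would have to push into an oxygen that already has two bonds and two lone pairs. The forecaster argued that two carbon-oxygen bonds would have to give way in the same event, and that charge separation would arise in the product. The forecaster concluded that the barrier should be very high. The forecaster thought that the methyl group on C3 would help that carbon to tolerate positive charge, so it expected C3-O9 to be stretched beyond a normal single bond. The nitrogen-oxygen bond was expected to be substantially formed yet still longer than its final length. The transition state should, in the forecaster's view, be late.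

What has to be known at the outset is the geometry of the saddle point. For the new bond the optimised structure has O9-N6 measuring 1.79 Å at the transition state, beside O9-N6 measuring 1.28 Å at the product end of the path. On this distance, the blind forecast of 1.78 Å for O9-N6 at the transition state was 0.01 Å too short, which counts as a hit. How stretched is the bond at the methyl-bearing carbon? The path starts with C3-O9 measuring 1.44 Å at the reactant end of the path and reaches C3-O9 measuring 1.94 Å at the transition state. The forecast of 2.05 Å for C3-O9 was 0.11 Å too long, which counts as a hit. The other ring bond to oxygen has its own answer: C1-O9 at the transition state, 2.06 Å, is longer than C3-O9, 1.94 Å.

How high is the saddle point? A convention is needed here: what follows is electronic energy at B3LYP-D3(BJ)/def2-SVP in the gas phase wherever nothing else is named, with each barrier counted from the separated molecules. The calculation finds a 56.3 kcal/mol barrier in electronic energy above the separated molecules at B3LYP-D3(BJ)/def2-SVP in the gas phase. As to that height, the blind forecast of 56.0 kcal/mol for the barrier in electronic energy above the separated molecules at B3LYP-D3(BJ)/def2-SVP in the gas phase was 0.3 kcal/mol too low, which counts as a hit. Where is the cost paid? The electronic distortion energy of partner B at B3LYP-D3(BJ)/def2-SVP in the gas phase, 73.8 kcal/mol, is larger than that of partner A, 3.0 kcal/mol. Against this stands an electronic interaction energy of -20.4 kcal/mol between the two distorted partners at the transition state at B3LYP-D3(BJ)/def2-SVP in the gas phase.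

Where on the path does the saddle point lie? That question needs a yardstick: bond orders are Wiberg bond orders in the IAO basis and charges are IAO charges. Bond by bond, O9-N6 stands at 42% of its change in bond order at the transition state, while C3-O9 stands at 59% of its change in bond order and C1-O9 stands at 62% of its change in bond order. Over the set, the three forming and breaking bonds have made 54% of their change in bond order on average. Concerning the position on the path, the blind forecast that the transition state would be late does not hold: the saddle point is central. This step's barrier is better taken from ωB97M-V/def2-TZVP, which on the same geometries gives 64.3 kcal/mol.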